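Read as drawn, the two partners carry their substituents at quite different places. In the diene `[CH2:4]=[CH:3]/[CH:7]=[CH:5]\Cl` the chlorine sits on the terminal carbon C5, while the other terminus, C4, is an unsubstituted methylene end. In the alkene `[CH2:8]=[C:1](CO)C(=O)OC` both the ester group and the hydroxymethyl group stand on C1, and C8 is again a plain methylene end. Two bonds form, C4-C1 and C5-C8, and the reacting atoms make up a ring of six atoms at an exo transition state with the diene s-cis. In the product `COC(=O)[C@:1]1(CO)[CH2:4][CH:3]=[CH:7][C@H:5](Cl)[CH2:8]1` C1 has four carbon neighbours and C5 keeps its chlorine.

The forecaster reasoned that the ester group would draw electron density out of the alkene and so ease the addition. It thought that the chlorine would take away some of the diene's nucleophilicity. The forecaster judged the two groups on C1 to be the main cost of the approach, and it expected a barrier somewhat above that of a singly substituted alkene. For the reaction energy it reasoned that trading two pi bonds for two sigma bonds should release much energy, and that the fully substituted C1 and the chlorine-bearing C5 would take some of that release back.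

A convention is needed at this point: energies are given in electronic energy at ωB97M-V/def2-TZVP//B3LYP-D3(BJ)/def2-SVP in the gas phase, unless something else is named, and a barrier is counted from the separated molecules. For this saddle point the calculation finds a barrier in electronic energy above the separated molecules at ωB97M-V/def2-TZVP//B3LYP-D3(BJ)/def2-SVP in the gas phase that comes to 25.9 kcal/mol. Against that figure, the blind forecast of 21.0 kcal/mol for the barrier in electronic energy above the separated molecules at ωB97M-V/def2-TZVP//B3LYP-D3(BJ)/def2-SVP in the gas phase lies 4.9 kcal/mol under the calculated value. On the energy of the whole step, the blind forecast of -34.0 kcal/mol for the reaction energy in electronic energy between the separate, relaxed molecules of the two sides at ωB97M-V/def2-TZVP//B3LYP-D3(BJ)/def2-SVP in the gas phase lies 13.4 kcal/mol over the calculated value.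

The same saddle point can be quoted in other kinds of energy. Zero-point energy is the vibrational energy that a molecule keeps even in its lowest vibrational state. Once it is included, going from electronic energy to electronic energy with zero-point energy at B3LYP-D3(BJ)/def2-SVP in the gas phase raises the barrier, counted from the separated molecules, by 1.4 kcal/mol. For the thermal terms that come next, going from electronic energy to enthalpy at B3LYP-D3(BJ)/def2-SVP in the gas phase moves the barrier, counted from the separated molecules, by 0.8 kcal/mol, which counts as about the same. The free energy is a different matter: going from electronic energy to free energy (harmonic, 1 atm) at B3LYP-D3(BJ)/def2-SVP in the gas phase raises the barrier, counted from the separated molecules, by 15.1 kcal/mol. The harmonic figure at that standard state is a barrier in free energy (harmonic, 1 atm) above the separated molecules at ωB97M-V/def2-TZVP//B3LYP-D3(BJ)/def2-SVP in the gas phase that comes to 41.0 kcal/mol. With the low modes handled in the other way, the result is a barrier in free energy (low modes after Grimme, 1 atm) above the separated molecules at ωB97M-V/def2-TZVP//B3LYP-D3(BJ)/def2-SVP in the gas phase that comes to 41.6 kcal/mol. What remains is the standard state, and with the harmonic treatment kept the computed value is a barrier in free energy (harmonic, 1 M) above the separated molecules at ωB97M-V/def2-TZVP//B3LYP-D3(BJ)/def2-SVP in the gas phase that comes to 39.1 kcal/mol.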